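`COC(=O)[C:7]#[N+:3][N-:8]C.CCO[C:9](C)=[CH2:2]`

Start with what sits on the reacting atoms. On one side, C7 carries the ester group and is triple-bonded to N3, and N3 is bonded to N8, which carries a methyl group. N3 has the formal plus charge and N8 the formal minus. On the other side, C9 carries an ethoxy group and a methyl group, and it is double-bonded to C2, the bare methylene end.

As drawn: `COC(=O)[C:7]#[N+:3][N-:8]C.CCO[C:9](C)=[CH2:2]>>CCO[C@:9]1(C)[N:8](C)[N:3]=[C:7](C(=O)OC)[CH2:2]1`

The step drawn here, read from left to right, is a 1,3-dipolar cycloaddition of a nitrile imine to an alkene.

C7-C2 and N8-C9 are the new bonds, and they close a five-membered ring. C2-C9 drops to a single bond, and C7-N3 ends as a double bond.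

From the structures one would expect the ester group on C7 to pull electron density out of the dipole. The ethoxy group on C9 should push electron density into the alkene. The forecaster reasoned that the alkene would then donate into the dipole. The forecaster expected this match to ease the addition. The groups on C9 and the methyl on N8 should add a cost. The forecaster judged the dipole to be high in energy from the start.

For the overall change, the forecaster reasoned that two pi bonds would be traded for two new sigma bonds. It expected one carbon-nitrogen double bond to stay in conjugation with the ester group. The forecaster concluded that the step should release energy, and that the new centre at C9 would temper this slightly.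

Now the climb itself. Unless something else is named, barriers are counted from the separated molecules and given in electronic energy, in the gas phase, at ωB97M-V/def2-TZVP//B3LYP-D3(BJ)/def2-SVP. The saddle point sits at a barrier of 7.3 kcal/mol at ωB97M-V/def2-TZVP//B3LYP-D3(BJ)/def2-SVP in the gas phase, in electronic energy, above the separated molecules. The blind forecast of 10.0 kcal/mol for the barrier in electronic energy above the separated molecules at ωB97M-V/def2-TZVP//B3LYP-D3(BJ)/def2-SVP in the gas phase was 2.7 kcal/mol too high.

Zero-point energy is the vibrational energy a molecule keeps even at absolute zero. With that term included, the step has a barrier of 7.6 kcal/mol at ωB97M-V/def2-TZVP//B3LYP-D3(BJ)/def2-SVP in the gas phase, in electronic energy with zero-point energy, above the separated molecules. At B3LYP-D3(BJ)/def2-SVP in the gas phase, electronic energy with zero-point energy in place of electronic energy moves the barrier, counted from the separated molecules, by 0.3 kcal/mol: the two values count as about the same.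

Enthalpy gives a barrier of 7.6 kcal/mol at ωB97M-V/def2-TZVP//B3LYP-D3(BJ)/def2-SVP in the gas phase, in enthalpy, above the separated molecules.

Free energy comes next, with a barrier of 19.4 kcal/mol at ωB97M-V/def2-TZVP//B3LYP-D3(BJ)/def2-SVP in the gas phase, in free energy (harmonic, 1 atm), above the separated molecules. At B3LYP-D3(BJ)/def2-SVP in the gas phase, free energy (harmonic, 1 atm) in place of electronic energy raises the barrier, counted from the separated molecules, by 12.1 kcal/mol.

The Grimme treatment of the low modes gives a barrier of 20.8 kcal/mol at ωB97M-V/def2-TZVP//B3LYP-D3(BJ)/def2-SVP in the gas phase, in free energy (low modes after Grimme, 1 atm), above the separated molecules.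

A change of standard state gives a barrier of 17.5 kcal/mol at ωB97M-V/def2-TZVP//B3LYP-D3(BJ)/def2-SVP in the gas phase, in free energy (harmonic, 1 M), above the separated molecules. With both changes in place, the step has a barrier of 18.9 kcal/mol at ωB97M-V/def2-TZVP//B3LYP-D3(BJ)/def2-SVP in the gas phase, in free energy (low modes after Grimme, 1 M), above the separated molecules.

Now where the step leads. The path ends with a reaction energy of -63.9 kcal/mol at ωB97M-V/def2-TZVP//B3LYP-D3(BJ)/def2-SVP in the gas phase, in electronic energy, between the minima at the two ends of the path. The geometry method gives a reaction energy of -56.1 kcal/mol at B3LYP-D3(BJ)/def2-SVP in the gas phase, in electronic energy, between the minima at the two ends of the path. The step also has a reaction energy of -72.5 kcal/mol at ωB97M-V/def2-TZVP//B3LYP-D3(BJ)/def2-SVP in the gas phase, in electronic energy, between the separate, relaxed molecules of the two sides. The blind forecast of -52.0 kcal/mol for the reaction energy in electronic energy between the separate, relaxed molecules of the two sides at ωB97M-V/def2-TZVP//B3LYP-D3(BJ)/def2-SVP in the gas phase was 20.5 kcal/mol too high.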